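What sits at the reacting atoms of this molecule, and which bonds change between them on the way to the product in `CC(C)(C)[C:5]([C-:3](C#N)[N+:1](C)=[CH2:8])=[O:4]>>CC(C)(C)[C:5]1=[C:3](C#N)[N:1](C)[CH2:8][O:4]1`?

The step drawn here, read from left to right, is a ring closure of an acyl azomethine ylide to a 4-oxazoline.

Let us begin with the reactant. C8 is a methylene end, doubly bonded to N1, and N1 carries a formal positive charge and a methyl group. N1 is singly bonded to C3, which carries a formal negative charge and a cyano group. C3 is also bonded to C5, the carbon of a carbonyl group, and C5 bears a tert-butyl group. O4 is the carbonyl oxygen, doubly bonded to C5. The new bond is C8-O4, which joins the methylene end to the carbonyl oxygen. N1-C8 drops to a single bond, C5-O4 drops to a single bond, and C3-C5 rises to a double bond. The product is neutral, with no formal charge on N1 or C3. Its ring has five members: N1, C8, O4, C5 and C3.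

The level is B3LYP-D3(BJ)/def2-SVP throughout, and the kind of energy is electronic; as its zero a barrier has the reactant at its lowest located minimum; nothing was optimised in a solvent model: the gas-phase geometries are kept, and the energy in such a model is computed on them as they are. This step has a barrier of 8.6 kcal/mol in a conductor-like polarizable continuum model of acetonitrile and one of 8.1 kcal/mol in the SMD (solvation model based on density) continuum model of acetonitrile: the change of model shifts the barrier by -0.5 kcal/mol. Among the steps counted for the class, 43 in all, this change of model moves the barrier by -0.5 kcal/mol in the median; -0.7 kcal/mol to -0.4 kcal/mol covers eight of ten steps; this step, itself counted, lies within that span. For a further step that belongs to this class, the barrier in the SMD model of acetonitrile is estimated as the one in the conductor-like model of acetonitrile less 0.5 kcal/mol; that estimate has a margin of 0.2 kcal/mol (so far does the span reach from its median); the margin is on the shift alone, not on how true either model is. For the step at hand, 8.6 kcal/mol less 0.5 kcal/mol gives 8.1 kcal/mol, the very value computed in the SMD model of acetonitrile, to the tenth; had nothing been taken off, 0.5 kcal/mol would lie between the two.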